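What could the forecaster see before any calculation? It saw the structures, the bonds that change, the level and the medium, and it saw no number at all. You get the same view: `CCC[S:2][O:1][CH2:7][C:3]#[C:9]c1ccccc1>>CCC[S@:2](=[O:1])[C:9](c1ccccc1)=[C:3]=[CH2:7]`.

As drawn, from left to right, this step is a [2,3]-sigmatropic rearrangement of a propargylic sulfenate to an allenyl sulfoxide.

Read the left side with me. A propyl group stands on S2, S2 is joined to O1, O1 to the methylene carbon C7, C7 to C3, and C3 has a triple bond to C9, which bears the phenyl group. Now the right side. S2 is bonded to C9 and double-bonded to O1, and C9, C3 and C7 make a chain of two cumulated double bonds. So C9-S2 forms and C7-O1 breaks, while C3-C7 rises to a double bond and O1-S2 rises to a double bond. How many atoms make up the ring of the transition state? Five: S2, O1, C7, C3 and C9.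

What would you conclude from the drawing alone? The forecaster reasoned that a weak sulfur-oxygen single bond should turn into a strong sulfinyl group, and that the step should be markedly downhill. The forecaster argued that a downhill shift should pass through a transition state still resembling the reactant. The phenyl group on C9 should spread out the charge building there and should lower the barrier relative to an unsubstituted alkyne. The forecaster reasoned that large and soft sulfur could bond productively at a long distance. It thought that the carbon-oxygen bond would let go of the oxygen after limited stretching. The forecaster concluded that the transition state would be early. It guessed a number for the barrier and a length for each of C7-O1 and C9-S2.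

Now we turn to the calculation, and you need its convention: unless something else is named, an energy here is an electronic energy at ωB97M-V/def2-TZVP on geometries from B3LYP-D3(BJ)/def2-SVP in the gas phase, and a barrier is counted from the reactant at its lowest located minimum.

Does a surrounding medium touch the climb? Going from the gas phase to the SMD (solvation model based on density) continuum model of acetonitrile at B3LYP-D3(BJ)/def2-SVP, in electronic energy, moves the barrier, counted from the reactant at its lowest located minimum, by 0.1 kcal/mol, which counts as about the same. The other solvent gives a companion figure: going from the gas phase to the SMD (solvation model based on density) continuum model of toluene at B3LYP-D3(BJ)/def2-SVP, in electronic energy, moves the barrier, counted from the reactant at its lowest located minimum, by 0.4 kcal/mol, which counts as about the same.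

How high is the climb itself? Keeping the structures of the saddle point and of the minima on both sides as B3LYP-D3(BJ)/def2-SVP gave them, the barrier in electronic energy above the reactant at its lowest located minimum in the gas phase is 22.2 kcal/mol at B3LYP-D3(BJ)/def2-SVP, 23.7 kcal/mol at B3LYP/6-31G(d), 20.8 kcal/mol at B3LYP-D3(BJ)/6-31G(d), 28.8 kcal/mol at ωB97X-D/def2-SVP and 23.0 kcal/mol at ωB97M-V/def2-TZVP. The blind forecast of 18.0 kcal/mol for the barrier in electronic energy above the reactant at its lowest located minimum at ωB97M-V/def2-TZVP//B3LYP-D3(BJ)/def2-SVP in the gas phase lies 5.0 kcal/mol under the calculated value.

What separates the two ends of the step? The calculation has a reaction energy in electronic energy between the separate, relaxed molecules of the two sides at ωB97M-V/def2-TZVP//B3LYP-D3(BJ)/def2-SVP in the gas phase that comes to -1.8 kcal/mol. At this level, the product lies higher in energy than the forecaster expected when it guessed a markedly downhill step.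

Let us go to the top of the climb. The saddle point carries a single imaginary frequency of 289i cm-1, and the path has a single stage.

How far has C7-O1 stretched? You begin with C7-O1 measuring 1.43 Å at the reactant end of the path and come to C7-O1 measuring 1.90 Å at the transition state. The forecast of 1.98 Å for C7-O1 is 0.08 Å longer than the calculated value and counts as a hit.

And the bond that forms? The optimised saddle point has C9-S2 measuring 2.30 Å. The forecast of 2.45 Å for C9-S2 is 0.15 Å longer than the calculated value and counts as a hit. Its destination is C9-S2 measuring 1.86 Å at the product end of the path.

Lengths are one measure, and electrons give you another. Charges are IAO charges and bond orders are Wiberg bond orders in the IAO basis, at B3LYP-D3(BJ)/def2-SVP.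

What do the bonds look like at the saddle point? The forming and the breaking bond show a bond order of 0.40 for C9-S2 at the transition state and a bond order of 0.47 for C7-O1. Beside them stand a bond order of 1.43 for C3-C7, a bond order of 1.12 for O1-S2 and a bond order of 2.23 for C9-C3.

Where do the charges go? For O1, compare a charge of -0.50 e on O1 at the reactant end of the path with a charge of -0.66 e on O1 at the transition state. For S2, set a charge of 0.30 e on S2 at the reactant end of the path beside a charge of 0.67 e on S2 at the transition state. For C7, the pair is a charge of -0.05 e on C7 at the reactant end of the path and a charge of -0.14 e on C7 at the transition state.

Which bond carries the motion across the saddle? C7-O1 makes up 77% of the stretching of the two forming and breaking bonds in the imaginary mode, and C9-S2 makes up 23% of the stretching of the two forming and breaking bonds in the imaginary mode.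

So where on the way from reactant to product does this structure stand? C7-O1 and C9-S2 are about equally far along at the transition state, and on average the two forming and breaking bonds stand at 51% of their change in bond order at the transition state. The blind forecast that the transition state would be early does not hold: the transition state is central.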